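The azide `COC(=O)[N:3]=[N+:4]=[N-:7]` carries an ester group on N3, the nitrogen at one end of its chain. N4 stands in the middle, and N7 at the other end bears no group. The alkyne `C[C:6]#[C:1]c1cccnc1` has a methyl group on C6 and a pyridyl ring on C1, the two ends of its triple bond.

Which bonds can form? The two ends of the azide can meet the two ends of the alkyne in two ways. In path 2, drawn as `COC(=O)[N:3]=[N+:4]=[N-:7].C[C:6]#[C:1]c1cccnc1>>COC(=O)[n:3]1[n:4][n:7][c:6](C)[c:1]1-c1cccnc1`, N3 bonds to C1 and N7 bonds to C6. The ester-bearing nitrogen then stands next to the ring-bearing carbon. In path 1, drawn as `COC(=O)[N:3]=[N+:4]=[N-:7].C[C:6]#[C:1]c1cccnc1>>COC(=O)[n:3]1[n:4][n:7][c:1](-c2cccnc2)[c:6]1C`, N3 bonds to C6 and N7 bonds to C1. The ester-bearing nitrogen then stands next to the methyl-bearing carbon. Each product holds a ring of five atoms. In both, N4 stays bonded to N7 and C1 stays bonded to C6.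

Which way might the structures lean? The forecaster reasoned that the ester group would draw electron density away from the azide. It reasoned that the filled orbital of the alkyne would then meet the empty orbital of the azide. In that empty orbital the larger lobe was mistakenly expected on N3; in an azide it lies on the unsubstituted end, here N7. The filled orbital of the alkyne was expected to weigh more heavily on C6, the carbon remote from the ring. The forecaster argued that these two assumed weights would pair N3 with C6 and N7 with C1. It also argued that the pyridyl ring should help the developing bond at C1 by conjugation in that arrangement. In path 2 the carbonyl substituent and the aromatic ring would have to share one region of the transition state. In path 1 the ester group would face only a methyl group, and the pyridyl ring would sit beside N7. The forecaster expected that path 1 would have the lower barrier.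

Unless something else is named, an energy here is an electronic energy at ωB97M-V/def2-TZVP on geometries from B3LYP-D3(BJ)/def2-SVP in the gas phase and a barrier is counted from the separated molecules. On the barriers, the blind forecast that path 1 would have the lower barrier does not hold: the barrier in electronic energy above the separated molecules at ωB97M-V/def2-TZVP//B3LYP-D3(BJ)/def2-SVP in the gas phase on path 2, 21.9 kcal/mol, and that on path 1, 22.0 kcal/mol, are about the same.

What does path 2 look like at its transition state? N3-C1 at the transition state of path 2, 2.29 Å, is longer than N7-C6, 2.07 Å. The forming bonds can also be followed by their orders. Bond orders are Wiberg bond orders in the IAO basis, at B3LYP-D3(BJ)/def2-SVP. On that measure, the two forming bonds have made 23% of their change in bond order on average at the transition state of path 2.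

Path 1 meets the same two questions. N3-C6 at the transition state of path 1, 2.25 Å, is longer than N7-C1, 2.18 Å. In bond order, the two forming bonds have made 22% of their change in bond order on average at the transition state of path 1.

Now the two barriers as a pair. The barrier in electronic energy above the separated molecules at ωB97M-V/def2-TZVP//B3LYP-D3(BJ)/def2-SVP in the gas phase of path 1 and that of path 2 lie 0.1 kcal/mol apart, which counts as about the same. Path 2 and path 1 lie too close to name a winner.

What of the balance between the two forming bonds in each transition state? The synchronicity at the transition state of path 1, 0.91, is larger than that at the transition state of path 2, 0.81. N7-C1 and N3-C6 are about equally far along at the transition state of path 1.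

And where do the saddle points stand along the reaction? The transition state is early in both paths.

What energy separates the products from the starting molecules? The reaction energy in electronic energy between the separate, relaxed molecules of the two sides at ωB97M-V/def2-TZVP//B3LYP-D3(BJ)/def2-SVP in the gas phase on path 2, -62.5 kcal/mol, is higher than that on path 1, -65.6 kcal/mol.

The same two saddle points can also be read with the method that supplied their geometries. The barrier in electronic energy above the separated molecules at B3LYP-D3(BJ)/def2-SVP in the gas phase on path 2, 14.8 kcal/mol, and that on path 1, 15.3 kcal/mol, are about the same.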